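You have this reaction in front of you, and the place to start is what sits on the reacting atoms: `CC[S:5]([CH2:8][CH3:1])=[N:6]C(=O)c1ccco1>>[CH2:1]=[CH2:8].CC[S:5][NH:6]C(=O)c1ccco1`. What does S5 carry? Two ethyl groups and a double bond to N6. One of those ethyl groups takes part: its methylene carbon C8 stands on S5, and its methyl carbon C1 carries H1 and two further hydrogens. And N6? It carries a carbonyl group, which in turn bears a furan ring, and no hydrogen. The step drawn here, read from left to right, is a syn elimination of a sulfilimine over five centres, the nitrogen taking the beta hydrogen, giving an alkene and a sulfenamide.

Now, which bonds change, and between which atoms? At C1, the H1-C1 bond breaks, and H1 passes to nitrogen as the H1-N6 bond forms. At the other carbon, the C8-S5 bond breaks. C1-C8, a single bond in the reactant, rises to a double bond. What stands on the right of the arrow? Two molecules: ethene, `[CH2:1]=[CH2:8]`, built from C1 and C8, and `CC[S:5][NH:6]C(=O)c1ccco1`, where S5 now bears one ethyl group and a single bond to N6, and N6 now bears the former H1.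

Harmonic frequencies, geometries and energies all come from B3LYP-D3(BJ)/def2-SVP; an ideal gas, 1 atm, 298.15 K; both barriers are heights above the reactant at its lowest located minimum; throughout this class one molecule passes through the saddle point. Zero-point energy, thermal enthalpy and entropy all change on the way up; the first two changes, and minus the temperature times the third, make the electronic barrier a free energy of activation. This step has an electronic barrier of 23.9 kcal/mol; in free energy it stands at 19.8 kcal/mol: a correction of -4.1 kcal/mol. 95 steps counted for the class: a median correction of -3.6 kcal/mol, four in five between -4.2 kcal/mol and -3.1 kcal/mol; this step's correction lies inside that range. The class's lesson for a further step: electronic barrier less 3.6 kcal/mol for the barrier in free energy; a margin of 0.6 kcal/mol covered at least four in five counted steps. What the median correction gives here, 20.3 kcal/mol, misses the computed 19.8 kcal/mol by 0.5 kcal/mol: inside the margin. This step's electronic barrier is better taken from ωB97M-V/def2-TZVP, which on the same geometries gives 35.5 kcal/mol.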